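Bonds to track in `C[n:7]1[n:5][n:2][c:1](-c2cccc(F)c2)[n:6]1>>C[N-:7][N+:6]#[C:1]c1cccc(F)c1.[N:5]#[N:2]`: C1-N2 and N7-N5 are the two that break, and the drawing has no bond forming between atoms that start out unbonded. Left side: `Cn1nnc(-c2cccc(F)c2)n1`, a single ring of five atoms, four nitrogens and one carbon, carrying a methyl group and a fluorophenyl group. Right side: two molecules, the open chain `C[N-][N+]#Cc1cccc(F)c1` and dinitrogen, `N#N`.

The step drawn here, read from left to right, is a loss of dinitrogen from a 2,5-disubstituted tetrazole to a nitrile imine.

Walking round the ring by label gives N7, N5, N2, C1, N6, and back to N7. N7 carries the methyl group. C1 carries the fluorophenyl group, with the fluorine meta to the aryl carbon bonded to C1. N6 lies between these two substituted atoms, bonded to each of them, and bears no group of its own. N5 and N2 are the neighbouring pair on the other side of the ring, and they bear no group either.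

Cutting C1-N2 and N7-N5 opens the ring at two places, so the N5 and N2 pair leaves as one unit. N5-N2 stays intact through the cut and is drawn triple in the dinitrogen. Each broken bond joins that pair to a substituted ring atom: C1-N2 to the carbon with the fluorophenyl group, N7-N5 to the nitrogen with the methyl group. Each of those two atoms therefore ends up with one ring neighbour fewer, and the neighbour that remains is N6 in both cases.

What remains is a chain: methyl carbon, N7, N6, C1, aryl carbon. C1-N6 is drawn triple in this chain. The drawing puts a formal negative charge on N7 and a formal positive charge on N6, and the reactant as drawn has no formal charges. The chain is neutral overall, like the ring it came from. No hydrogen moves in this step. The methyl group stays on N7, and the fluorophenyl group stays on C1.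

A bond's progress is the share made of its change in Wiberg bond order from end to end of the path; the energies, electronic, in the gas phase, at B3LYP-D3(BJ)/def2-SVP, count from the minimum at the reactant end of the path.

The barrier comes to 44.4 kcal/mol, the reaction energy to +25.9 kcal/mol.

The saddle point in numbers: C1-N2 1.83 Å (bond order 0.50) and N7-N5 2.17 Å (bond order 0.32).

69%: so far, on the mean, the two breaking bonds have come at the saddle point; over 328 steps of the class, computed alike, the median is 68%, and the middle eight tenths run from 67% to 71%: this step lies inside that span.

Halved at the median of their reaction energies, +20.2 kcal/mol, these steps show a median of 68% at the saddle points of the less uphill half and of 68% in the other half: within a point of each other: in this class the two halves do not part; this step is of the more uphill half.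

From class to class: of the 167 classes computed alike, the third whose median reaction energies are the most downhill (-107.9 kcal/mol to -35.0 kcal/mol) has its classes' saddle points at a median of 26%, the middle third 39%, the third at the uphill end (-7.8 kcal/mol to +38.4 kcal/mol) 51%; this step's class, at +20.2 kcal/mol, is of the last third; for related steps textbooks know this direction, the more downhill the earlier the saddle point, as the Hammond postulate.

Within 3 points of the median of this step's class: there lie eight of ten or more of its steps, and so much a next step of the class has to allow for.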